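How high is the barrier for closing the ring in `C=C=[C:7]=[C:2]=[C:8](C)[NH2:4]>>C=C=[C:7]1[C-:2]=[C:8](C)[NH2+:4]1`, and how far does that number differ from one level of theory to another?

Start with the bonds. One bond has to be made: N4-C7, between the nitrogen and a carbon inside the chain of double bonds. No bond breaks in this step, and C2-C7 drops to a single bond. Read the chain along its atoms: the nitrogen N4 sits on C8, C8 is joined to C2, and C2 is joined to C7. The new bond therefore closes a four-membered ring of N4, C7, C2 and C8. Outside that ring, C7 keeps a double bond to the next carbon of the chain, which ends in a methylene group, and C8 keeps its methyl group. As drawn, the product carries a positive charge on N4 and a negative charge on C2.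

Now to the levels. The saddle point and the minima on both sides were optimised at B3LYP-D3(BJ)/def2-SVP. The other two levels, M06-2X/def2-TZVP and ωB97M-V/def2-TZVP, are single points on those geometries. That leaves two questions. What does going from the geometry's own level to each of the others do to the barrier? And what is the barrier at each of the three?

The level is B3LYP-D3(BJ)/def2-SVP in the gas phase and the energies are given in electronic energy, unless something else is named; a barrier is counted from the minimum at the reactant end of the path.

Begin with the shifts, taking the two single-point levels in the order just named. In the calculation, set against B3LYP-D3(BJ)/def2-SVP, M06-2X/def2-TZVP//B3LYP-D3(BJ)/def2-SVP lowers the barrier, counted from the minimum at the reactant end of the path, by 1.8 kcal/mol, both in electronic energy in the gas phase. For the second single-point level, set against B3LYP-D3(BJ)/def2-SVP, ωB97M-V/def2-TZVP//B3LYP-D3(BJ)/def2-SVP lowers the barrier, counted from the minimum at the reactant end of the path, by 6.8 kcal/mol, both in electronic energy in the gas phase.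

With the shifts in hand, turn to the barriers themselves, in the same order, starting from the level of the optimisation. The calculation gives a barrier of 68.4 kcal/mol in electronic energy above the minimum at the reactant end of the path at B3LYP-D3(BJ)/def2-SVP in the gas phase. Next comes a barrier of 66.6 kcal/mol in electronic energy above the minimum at the reactant end of the path at M06-2X/def2-TZVP//B3LYP-D3(BJ)/def2-SVP in the gas phase. The last of the three is a barrier of 61.6 kcal/mol in electronic energy above the minimum at the reactant end of the path at ωB97M-V/def2-TZVP//B3LYP-D3(BJ)/def2-SVP in the gas phase.

The other end of the path raises the same question: what is the energy of the ring product, counted from the open chain, at each level? The first value is a 65.5 kcal/mol reaction energy in electronic energy between the minima at the two ends of the path at B3LYP-D3(BJ)/def2-SVP in the gas phase. Next comes a 60.2 kcal/mol reaction energy in electronic energy between the minima at the two ends of the path at M06-2X/def2-TZVP//B3LYP-D3(BJ)/def2-SVP in the gas phase. The third value is a 55.7 kcal/mol reaction energy in electronic energy between the minima at the two ends of the path at ωB97M-V/def2-TZVP//B3LYP-D3(BJ)/def2-SVP in the gas phase.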